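As drawn, the ketene `C[CH:6]=[C:4]=O` carries a methyl group on C6, and its central carbon C4 is double-bonded both to C6 and to the carbonyl oxygen. The partner `CCO[CH:2]=[CH2:1]` bears an ethoxy group on C2, while C1 is an unsubstituted methylene end. In the product `CCO[C@H:2]1[C@H:6](C)[C:4](=O)[CH2:1]1` the new bonds C6-C2 and C4-C1 have closed a four-membered ring that keeps the carbonyl group on C4; C6-C4 drops to a single bond and C1-C2 drops to a single bond.

From the structures, the forecaster reasoned that C4 would accept electron density from C1, onto which the ethoxy oxygen should push density. It expected positive character on C2, supported by the neighbouring oxygen, and thought that this charge separation should bring the barrier below that of a plain alkene. The methyl group on C6 was expected to matter little on balance. The forecaster thought that the missing solvent would leave the polar saddle point unsupported. For the reaction energy, the forecaster argued that the two new sigma bonds and the relief of the cumulated system should outweigh the cost of the small ring, and it expected the substituents to trim the energy release slightly.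

On convention, barriers are counted from the separated molecules; unless something else is named they are given in electronic energy, in the gas phase, at ωB97M-V/def2-TZVP//B3LYP-D3(BJ)/def2-SVP. For this saddle point the calculation finds a barrier of 18.9 kcal/mol in electronic energy above the separated molecules at ωB97M-V/def2-TZVP//B3LYP-D3(BJ)/def2-SVP in the gas phase. On the height of the climb, the blind forecast of 20.0 kcal/mol for the barrier in electronic energy above the separated molecules at ωB97M-V/def2-TZVP//B3LYP-D3(BJ)/def2-SVP in the gas phase came out 1.1 kcal/mol too high, which counts as a hit. The product side comes out with a -26.9 kcal/mol reaction energy in electronic energy between the separate, relaxed molecules of the two sides at ωB97M-V/def2-TZVP//B3LYP-D3(BJ)/def2-SVP in the gas phase. The blind forecast of -38.0 kcal/mol for the reaction energy in electronic energy between the separate, relaxed molecules of the two sides at ωB97M-V/def2-TZVP//B3LYP-D3(BJ)/def2-SVP in the gas phase came out 11.1 kcal/mol too low.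

The same saddle point can be quoted in other kinds of energy. Taking in the vibrational ground level, going from electronic energy to electronic energy with zero-point energy at B3LYP-D3(BJ)/def2-SVP in the gas phase raises the barrier, counted from the separated molecules, by 1.5 kcal/mol. The enthalpy of activation is the difference in heat content between the saddle point and the starting molecules, thermal contributions included. Here going from electronic energy to enthalpy at B3LYP-D3(BJ)/def2-SVP in the gas phase moves the barrier, counted from the separated molecules, by 0.8 kcal/mol, which counts as about the same. For the free energy, going from electronic energy to free energy (harmonic, 1 atm) at B3LYP-D3(BJ)/def2-SVP in the gas phase raises the barrier, counted from the separated molecules, by 13.3 kcal/mol. With the low modes treated separately, the computed result is a barrier of 32.9 kcal/mol in free energy (low modes after Grimme, 1 atm) above the separated molecules at ωB97M-V/def2-TZVP//B3LYP-D3(BJ)/def2-SVP in the gas phase. Changing the standard state leads to a barrier of 31.0 kcal/mol in free energy (low modes after Grimme, 1 M) above the separated molecules at ωB97M-V/def2-TZVP//B3LYP-D3(BJ)/def2-SVP in the gas phase.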